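Question: for the rearrangement `[H]/N=C(\C)[CH:9](C)[N+:1]#[C-:8]>>[H]/N=C(\C)[CH:9](C)[C:8]#[N:1]`, how high is the barrier, how long are the two changing bonds at the saddle point, and where along the path does the saddle point lie?

The forecaster thought of a shift of the two-atom unit from its nitrogen end to its carbon end. In the reactant `[H]/N=C(\C)[CH:9](C)[N+:1]#[C-:8]` the isocyanide group is attached to C9 through N1, and C8 is the terminal carbon with the formal negative charge. In the product `[H]/N=C(\C)[CH:9](C)[C:8]#[N:1]` the same unit is attached through C8 as a cyano group. C9-N1 breaks and C9-C8 forms. C9 also bears a methyl group and the imine carbon, and these stay in place.

The forecaster pictured the unit swinging sideways over C9, and it reasoned that C9 would be partly bonded to both N1 and C8 at once. The migrating unit was expected to come partly loose from C9 before the new bond gained strength, so the forecaster expected a real cost for the climb. The forecaster reasoned that some positive character would develop on C9 at the saddle point. It thought that the methyl group and the neighbouring imine carbon should take up some of that charge, so that the barrier should come out below that of a plain alkyl case, but it was mistaken about the imine carbon, which belongs to an electron-withdrawing group and cannot take up that charge by resonance. On geometry, the forecaster argued that the triangular arrangement would force both partial bonds to be long. It expected C9-N1 to be stretched, and it expected C9-C8 to be the longer of the two because carbon-carbon distances were thought to exceed carbon-nitrogen distances and the new bond would only be starting. The forecaster assumed that the nitrile would be the more stable isomer. It concluded that the saddle point should therefore be early.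

Now the computed path, beginning with its geometry. The path runs in one stage. The breaking bond starts as C9-N1 measuring 1.43 Å at the reactant end of the path, and the optimised saddle point has C9-N1 measuring 1.98 Å at the transition state. For this distance, the forecast of 1.85 Å for C9-N1 came out 0.13 Å too short, which counts as a hit. The forming bond appears there as C9-C8 measuring 1.86 Å, and it ends as C9-C8 measuring 1.47 Å at the product end of the path. The blind forecast of 1.95 Å for C9-C8 at the transition state came out 0.09 Å too long, which counts as a hit. However, the guess that C9-C8 would be the longer partial bond does not hold: it is shorter than C9-N1 at the saddle point.

The height of the climb is the next item. A convention for the energies: the level is M06-2X/def2-TZVP//B3LYP-D3(BJ)/def2-SVP in the gas phase and the energies are given in electronic energy, unless something else is named; a barrier is counted from the minimum at the reactant end of the path. The calculation finds a barrier in electronic energy above the minimum at the reactant end of the path at M06-2X/def2-TZVP//B3LYP-D3(BJ)/def2-SVP in the gas phase that comes to 41.8 kcal/mol. On this height, the blind forecast of 37.0 kcal/mol for the barrier in electronic energy above the minimum at the reactant end of the path at M06-2X/def2-TZVP//B3LYP-D3(BJ)/def2-SVP in the gas phase came out 4.8 kcal/mol too low. The far side of the path is described by a reaction energy in electronic energy between the minima at the two ends of the path at M06-2X/def2-TZVP//B3LYP-D3(BJ)/def2-SVP in the gas phase that comes to -18.8 kcal/mol.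

What remains is the place of the saddle point along the path, which is read from bond orders. As to terms, by bond order is meant the Wiberg bond order in the IAO basis, by charge the IAO charge, at B3LYP-D3(BJ)/def2-SVP. The saddle point shows C9-C8 with a bond order of 0.51 at the transition state and C9-N1 with a bond order of 0.37. Counted as progress, C9-C8 has covered 48% of the way to its product bond order, and C9-N1 has covered 64% of the way to its product bond order. Over both bonds, the two forming and breaking bonds have made 56% of their change in bond order on average. Regarding the position, the blind forecast that the transition state would be early does not hold: the transition state is central.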